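Read from the structures as drawn, the reaction `O=[C:1]=[CH:2]Br.COc1ccccc1[CH:5]=[O:8]>>COc1ccccc1[C@@H:5]1[C@@H:2](Br)[C:1](=O)[O:8]1` places a bromine atom and one hydrogen on C2 of the ketene, while its neighbour C1 is the central carbon, bonded to C2 and to a doubly bonded oxygen and carrying no hydrogen. On the other partner, C5 is the aldehyde carbon: it carries one hydrogen and the doubly bonded O8, and it stands directly on a benzene ring. The adjacent ring carbon bears a methoxy group, so that group is ortho to the aldehyde. As drawn, the bromine, the methoxy group and the oxygen on C1 keep their attachments from one side of the arrow to the other.

Each partner delivers two ring atoms to the product: C1 and C2 from the ketene, C5 and O8 from the aldehyde. The product as drawn is a four-membered lactone. Its ring runs from C5 to C2, on to C1, on to O8 and back to C5. Two bonds must therefore form: C2-C5 forms between the bromine-bearing carbon and the aldehyde carbon, and C1-O8 forms between the central carbon of the ketene and the aldehyde oxygen. Two further bonds change order with nothing breaking: C2-C1 drops to a single bond, and C5-O8 drops to a single bond. The oxygen on C1 remains doubly bonded and becomes the lactone carbonyl oxygen, whereas O8 becomes the ring oxygen. The product also has two stereocentres, both specified in the drawing: C5 bears the methoxyphenyl group, a hydrogen, O8 and C2, and C2 bears the bromine, a hydrogen, C1 and C5.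

The height of the saddle point between the two sides is a question for the calculation. No structure was relaxed in a solvent: each number there rests on single points at the gas-phase geometries and is set against the gas phase; energies are electronic, at B3LYP-D3(BJ)/def2-SVP, the barrier counted from the complex of the two partners; 0.5 kcal/mol or less counts as about the same. The calculation gives this step a barrier of 16.2 kcal/mol in the gas phase. In the conductor-like model acetonitrile lowers the barrier by 5.2 kcal/mol and toluene lowers it by 2.6 kcal/mol. In SMD acetonitrile lowers the barrier by 5.6 kcal/mol and toluene lowers it by 2.7 kcal/mol. The conductor-like model and SMD lie within 0.5 kcal/mol of each other in the barrier, for each solvent. Charges are IAO charges. The labelled atoms are C1, the central carbon of the ketene, C2, the carbon bearing the bromine, C5, the aldehyde carbon, and O8, the aldehyde oxygen; at them C2-C5 and C1-O8 form, and C2-C1 and C5-O8 each drop to a single bond. The labelled atoms bear 0.19 e less charge, whatever its sign, at the transition state than at the reactant end of the path. Take 100 steps computed alike whose labelled atoms bear over 0.10 e less charge, signs aside, at the transition state: acetonitrile in the conductor-like model lowers the barrier in 30 of them, leaves it about the same in 35 and raises it in 35; this step is among the 30 with the lower barrier; in SMD acetonitrile lowers this step's barrier.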